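What the forecaster could see were the two reactants, `O=[C:7](O)[O:2]O` and `C=[CH:1]C`, the two products, `C=[C:1](C)[C:7](=O)O` and `O[OH:2]`, and the four bonds that change. Energies, distances and bond orders were hidden from it. As drawn, C1 is the substituted alkene carbon of the second reactant and bears H1. C7 is the carbonyl carbon of the first reactant and is bonded to three oxygen atoms, one of them O2. Between reactants and products C1-C7 forms and H1-O2 forms, while C1-H1 breaks and C7-O2 breaks. The four reacting atoms make up a ring of four atoms at the transition state.

The forecaster reasoned that H1 would have to move across a small ring with no catalyst or relay molecule to help. It reasoned that a strong bond between an alkene carbon and hydrogen would have to be given up, and it expected this to be costly. Some relief was expected from attack of the alkene on the carbonyl carbon. The forecaster thought that attack at the substituted carbon would put the developing positive charge on the terminal carbon, and that this would be unfavourable. The forecaster judged the carbonyl carbon to be a weak electrophile because it carries two oxygen donors. From these arguments the forecaster inferred its value for the barrier.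

On geometry, the forecaster pictured the carbonyl carbon between trigonal and tetrahedral. The new carbon-carbon bond was expected to be substantially formed. The bond from the carbonyl carbon to the departing oxygen was expected to be clearly stretched, because that oxygen would need to lean away to reach the hydrogen. The forecaster assumed both heavy-atom bonds to be roughly equally changed, and it concluded that the transition state would be central.

The RGD1 data set reports no path followed from this saddle point at a DFT level; it assigned the saddle point to this reaction with a trained classifier. The saddle point and the energies are the set's: electronic energies at B3LYP-D3/TZVP in the gas phase, each side as the set optimised it, each molecule on its own. Ours, at B3LYP-D3(BJ)/def2-SVP on the set's geometries, are the bond orders (Wiberg, IAO basis) and the IAO charges.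

The geometry of the four-membered ring comes next, beginning with the new carbon-carbon contact. The optimised saddle point has a C1-C7 distance of 1.78 Å at the transition state. On this distance, the forecast of 1.85 Å for C1-C7 came out 0.07 Å too long, which counts as a hit. The departing oxygen stands at a C7-O2 distance of 1.69 Å. The forecast of 1.85 Å for C7-O2 came out 0.16 Å too long. The hydrogen is placed by a C1-H1 distance of 1.23 Å and an H1-O2 distance of 1.47 Å.

The bond orders speak to how much each bond has changed. For the two forming bonds, C1-C7 has made 56% of its change in bond order, and H1-O2 has made 27% of its change in bond order. For the two breaking bonds, C1-H1 has made 46% of its change in bond order, and C7-O2 has made 48% of its change in bond order. Over the whole ring, the four forming and breaking bonds have made 44% of their change in bond order on average. As to the position of the saddle point, the blind forecast that the transition state would be central holds: this is a central transition state.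

The energies remain. The two sides are set against each other by a reaction energy of -0.8 kcal/mol. For the back reaction the data set has a reverse barrier above the separate products that comes to 68.3 kcal/mol. In the forward direction the calculation finds a barrier of 67.5 kcal/mol above the separate reactants. Regarding this height, the blind forecast of 68.0 kcal/mol for the barrier came out 0.5 kcal/mol too high, which counts as a hit.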